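Start with the bonds to be made and broken in this drawing: `C=C[C:4]#[N+:7][O-:6].CCN(C)[C:3]#[N:8]>>C=C[c:4]1[n:7][o:6][c:3](N(C)CC)[n:8]1`. As drawn, from left to right, this step is a 1,3-dipolar cycloaddition of a nitrile oxide to a nitrile.

C4-N8 and O6-C3 are the two new bonds, and no bond breaks outright. The carbon end of the nitrile oxide, C4, has to join the nitrogen of the nitrile, N8, while the oxygen end, O6, has to join the nitrile carbon, C3. Two of the triple bonds are spent on this: C4-N7 drops to a double bond, and N8-C3 drops to a double bond. N7 and O6 stay joined to each other.

Look at each partner in turn. In `C=C[C:4]#[N+:7][O-:6]`, the three atoms in play run in a line from C4 through N7 to O6. N7 carries the formal plus charge and O6 the formal minus charge. C4 bears a vinyl group, and the carbon-carbon double bond of that group stands on no list of changing bonds. In `CCN(C)[C:3]#[N:8]`, N8 is the bare end of the cyano group. C3 bears an amino nitrogen, which in turn carries one methyl group and one ethyl group. That amino group takes no part in the bond changes.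

What is new in `C=C[c:4]1[n:7][o:6][c:3](N(C)CC)[n:8]1` is a five-membered ring with no formal charges drawn. C4 now bears the vinyl group inside that ring, and C3 bears the amino group.

Gas phase, electronic energies, barriers from the separated molecules; the geometries come from B3LYP-D3(BJ)/def2-SVP. At B3LYP/def2-SVP this step's barrier is 11.4 kcal/mol, at B3LYP-D3(BJ)/def2-SVP 6.0 kcal/mol: a move by -5.4 kcal/mol. Its class, 32 steps computed alike, has a median of -5.1 kcal/mol for that change, with eight of ten from -5.7 kcal/mol to -4.3 kcal/mol: this step lies inside that span. A next step of this class computed alike: its barrier at B3LYP/def2-SVP plus the class's median, give or take 0.8 kcal/mol, is what to expect at B3LYP-D3(BJ)/def2-SVP: it held in eight of ten or more of these steps. On this step itself 11.4 kcal/mol with the median added gives 6.3 kcal/mol, 0.3 kcal/mol from the 6.0 kcal/mol at B3LYP-D3(BJ)/def2-SVP: within that allowance; taken as it is, the barrier at B3LYP/def2-SVP misses that at B3LYP-D3(BJ)/def2-SVP by 5.4 kcal/mol; this step is one of the 32 steps counted.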